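Let us begin with what the forecaster could see. It saw two drawn reactants, one drawn product, the list of bonds that change, and the method that was going to be applied. It saw no energy, no length and no bond order. You are in the same position for the next few minutes, so look at the structures with me.

The whole step is `[H]/[N:4]=[CH:3]/[CH2:9][CH:5]=C.C[OH:2]>>C=[CH:5][CH:3]([NH2:4])[CH2:9][O:2]C`. To fix the names, partner A is `[H]/[N:4]=[CH:3]/[CH2:9][CH:5]=C`, which bears C3, N4, C5 and C9, and partner B is `C[OH:2]`, which bears O2 and H2. What has to happen? Read it off the drawing. C5 is the inner carbon of the vinyl group. C9-C5 breaks, and C3-C5 forms, so the vinyl group moves from the methylene carbon to the imine carbon next to it. The alcohol is split across the skeleton: O2-H2 breaks, C9-O2 forms, and N4-H2 forms. In the drawn product C3-N4 drops to a single bond. The reacting atoms form a ring of six atoms at the transition state.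

How did the forecaster get from there to its guesses? The forecaster reasoned that many bonds reorganising in a single event should cost a great deal. It thought that the imine carbon would be only a mildly willing terminus for the migrating group. The forecaster argued that moving a proton from a neutral alcohol to a neutral imine would itself be costly. It reasoned that the vinyl group should migrate tolerably, since its pi system could bridge the two carbons. It also thought that the incoming oxygen would give some push, though it judged that oxygen to be a weak nucleophile. From all this the forecaster expected a high barrier. On geometry, the forecaster pictured the carbon-oxygen bond as the last to mature and the proton as still in flight. It expected a transition state midway between the two ends.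

Now to the calculation, geometry before energy. Which bond do you ask about at once? The one to oxygen. The optimised saddle point has C9-O2 measuring 2.29 Å at the transition state, against C9-O2 measuring 1.41 Å at the product end of the path. The blind forecast of 2.05 Å for C9-O2 at the transition state came out 0.24 Å too short. Where is the proton? You find N4-H2 measuring 1.11 Å and O2-H2 measuring 1.51 Å. On the bond to nitrogen, the forecast of 1.30 Å for N4-H2 came out 0.19 Å too long. The migrating carbon sits between its two partners, with C3-C5 measuring 1.79 Å and C9-C5 measuring 1.83 Å.

Lengths are one ruler; bond orders are another. A word on definitions: charges are IAO charges and bond orders are Wiberg bond orders in the IAO basis. For the proton transfer, O2-H2 has covered 70% of the way to its product bond order at the transition state, and N4-H2 has covered 68% of the way to its product bond order. For the vinyl shift, C3-C5 has covered 53% of the way to its product bond order, and C9-C5 has covered 50% of the way to its product bond order. For the oxygen, C9-O2 has covered 23% of the way to its product bond order. As for the sequence, along the path C9-O2 lags behind O2-H2. What moves in the vibration that carries the system over the top? The saddle point has a single imaginary frequency of 846i cm-1, and O2-H2 makes up 47% of the stretching of the several forming and breaking bonds in the imaginary mode. Over the whole set, the several forming and breaking bonds have made 53% of their change in bond order on average at the transition state. As to where that puts the saddle point, the blind forecast that the transition state would be central holds: the saddle point is central.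

How high is it, then? The convention comes before any energy: barriers are counted from the separated molecules; unless something else is named they are given in electronic energy, in the gas phase, at B3LYP-D3(BJ)/def2-SVP. Split into the cost of bending each molecule and what they give back to one another, the 71.9 kcal/mol of electronic energy to distort partner A, the 63.9 kcal/mol of electronic energy to distort partner B and the electronic interaction energy of -67.5 kcal/mol between them add up to the barrier of 68.3 kcal/mol in electronic energy above the separated molecules at B3LYP-D3(BJ)/def2-SVP in the gas phase. The blind forecast of 50.0 kcal/mol for the barrier in electronic energy above the separated molecules at B3LYP-D3(BJ)/def2-SVP in the gas phase came out 18.3 kcal/mol too low.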